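The forecaster reasoned from the drawn step `COc1ccc(C2=NN(C(=O)[CH2:2][Cl:7])[C@@H](c3cc(OC)c(OC)c(OC)c3)C2)c2c1C=CC(C)(C)O2.C[S-:8]>>COc1ccc(C2=NN(C(=O)[CH2:2][S:8]C)[C@@H](c3cc(OC)c(OC)c(OC)c3)C2)c2c1C=CC(C)(C)O2.[Cl-:7]` that sulfur S8 would attack the methylene carbon C2 from the back while chloride would leave from the opposite side. The step drawn here, read from left to right, is a displacement of chloride from a chloroacetamide by a thiolate. In the substrate C2 is a methylene carbon bonded to the amide carbonyl carbon and to Cl7. The amide nitrogen is a member of a five-membered ring and is bonded to a second ring nitrogen, which carries a double bond to carbon. Between the two sides of the equation, C2-S8 forms and C2-Cl7 breaks.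

The neighbouring carbonyl group was expected to speed the attack, since its acceptor orbital should mix with the breaking bond and its dipole should help to stabilise the spreading negative charge. The forecaster argued that conjugation with the ring imine would make the amide nitrogen a poorer donor, so the carbonyl should stay activating. The forecaster reasoned that the aryl groups would be too remote from C2 to hinder the attack. A localised thiolate should be a strong nucleophile, and expelling chloride should be clearly exothermic. Binding of the thiolate to the substrate ahead of the step would raise the barrier, but the forecaster judged that the intrinsic climb should stay easy. Because the step should be strongly downhill, the forecaster expected an early transition state. It reasoned that C2-Cl7 would show only a limited stretch and that C2-S8 would remain long.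

OrbMol v2, a neural network potential taught on ωB97M-V/def2-TZVPD results, gave the structures and energies; only one starting conformer was followed. The level is OrbMol v2 in the gas phase, the energies are given in free energy (low modes after Grimme, 1 atm) and a barrier is counted from the complex of the two partners, unless something else is named. For the displacement of chloride the calculation finds an 11.3 kcal/mol barrier. The blind forecast of 8.0 kcal/mol for the barrier proved 3.3 kcal/mol too low.

The bond orders are of Wiberg's kind from GFN2-xTB and the charges are GFN2-xTB charges, on the potential's geometries. The geometry around C2 shows an angle S8-C2-Cl7 of 176° at the transition state. Its two reacting bonds carry a C2-S8 bond order of 0.34 at the transition state and a C2-Cl7 bond order of 0.51. For the bond to chlorine, the optimised structures give C2-Cl7 at 1.80 Å at the reactant end of the path and C2-Cl7 at 2.17 Å at the transition state. The forecast of 2.20 Å for C2-Cl7 proved 0.03 Å too long, which counts as a hit. The bond to sulfur appears with C2-S8 at 1.81 Å at the product end of the path and C2-S8 at 2.52 Å at the transition state. The forecast of 2.58 Å for C2-S8 proved 0.06 Å too long, which counts as a hit.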